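`CC(=O)/[CH:1]=[N+:8](/C)[O-:7].Br[C:5]#[CH:6]>>CC(=O)[C@@H:1]1[N:8](C)[O:7][C:5](Br)=[CH:6]1`

`CC(=O)/[CH:1]=[N+:8](/C)[O-:7].CO[C:5]#[CH:6]>>CO[C:5]1=[CH:6][C@@H:1](C(C)=O)[N:8](C)[O:7]1`

The two reactions shown share their class: either one, taken from left to right as drawn, is a 1,3-dipolar cycloaddition of a nitrone to an alkyne.

Single change between the two: the bromine on C5 in the bromo member is a methoxy group in the methoxy member, bonded to C5 through its oxygen. Left-hand side of each reaction: two molecules. One is the nitrone, with C1 double-bonded to N8, a positive formal charge on N8, a negative one on O7, an acetyl group on C1 and a methyl group on N8. The other is the alkyne, C5 triple-bonded to C6, with a hydrogen on C6 and the changed group on C5. Right-hand side: one molecule, a five-membered ring running C1, N8, O7, C5, C6. Two bonds form, C1-C6 and O7-C5, and those are the ones the left-hand side lacks. Nothing breaks outright: C1-N8 drops to a single bond, C6-C5 goes from triple to double, and the formal charges on N8 and O7 are gone. Where the group sits: on C5 on both sides, directly on an atom whose bonds change. On the left C5 is an alkyne end; on the right it is the ring carbon bonded to O7 and double-bonded to C6.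

The structures of reactants and products were optimised once, at B3LYP-D3(BJ)/def2-SVP, and both levels use them; right-hand side less left-hand side, taken between the separate, relaxed molecules of the two sides: that is either member's reaction energy; neither the kind of energy nor the medium changes: each number is an electronic reaction energy in the gas phase; a difference of 1.0 kcal/mol or less is too close to call; above that, the lower reaction energy is the more negative or less positive one.

The bromo member has a reaction energy of -50.7 kcal/mol at M06-2X/def2-TZVP, the methoxy member one of -58.6 kcal/mol; the methoxy member's reaction energy is the lower of the two, by 7.9 kcal/mol.

At ωB97M-V/def2-TZVP, -54.1 kcal/mol is computed as the reaction energy of the bromo member, -62.0 kcal/mol as that of the methoxy member; the difference comes to 7.9 kcal/mol, and the lower value belongs to the methoxy member.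

Run the methoxy member's reaction forwards and the bromo member's backwards, on paper: the energy of that exchange is the methoxy member's reaction energy less the bromo member's.

On going from M06-2X/def2-TZVP to ωB97M-V/def2-TZVP the reaction energy of the bromo member shifts by -3.4 kcal/mol, the one of the methoxy member by -3.4 kcal/mol: the difference stays at -7.9 kcal/mol, the same to the tenth.

For 474 counted pairs from 451 reactions of the class, the median shift of a reaction energy is 2.8 kcal/mol in size, the median change of a difference 0.3 kcal/mol; eight in ten differences change by 0.6 kcal/mol or less; a lower member is named at M06-2X/def2-TZVP in 319 pairs; at ωB97M-V/def2-TZVP that member stays lower in 298, gives way in none, and the call is too close in 21; this pair was itself counted for the class.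

Looking ahead to the next pair of this class, the difference at M06-2X/def2-TZVP serves as the estimate at ωB97M-V/def2-TZVP, to within 0.6 kcal/mol eight times out of ten; the ranking is kept in 298 of 319 ranked pairs; a difference changes by 0.3 kcal/mol in the median, a reaction energy on its own shifts by 2.8 kcal/mol: at least twice as much; what is measured is the change of level, not the error of either level.

In this pair the difference is the same to the tenth at both settings, within the rule's 0.6 kcal/mol; the methoxy member stays the lower member, at M06-2X/def2-TZVP and at ωB97M-V/def2-TZVP.

How often such an estimate holds was counted on some computed cases of the class; for further cases it may hold less often.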